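Which bonds have to be made and broken in `C/C(Br)=[C:3]1/[CH2:5][C:8](=O)[O:9]1>>CC(Br)=[C:3]=[CH2:5].O=[C:8]=[O:9]`, and how high is the barrier of this step? As drawn, from left to right, this step is a loss of carbon dioxide from a 4-alkylidene beta-lactone to an allene. C5-C8 and O9-C3 have to break. The reactant `C/C(Br)=[C:3]1/[CH2:5][C:8](=O)[O:9]1` holds a four-membered lactone ring built from C3, C5, C8 and O9. C3 carries the ring oxygen O9, the methylene carbon C5 and an exocyclic double bond to a carbon bearing bromine and a methyl group. C8 is the carbonyl carbon, joined to C5 and O9. In the allene `[CH2:5]=[C:3]=C(C)Br`, C5-C3 rises to a double bond, and C3 now bears two double bonds. In carbon dioxide `O=[C:8]=[O:9]`, the other product, C8-O9 rises to a double bond, and C8 now bears two doubly bound oxygens. Both barriers are electronic energies in the gas phase, counted from the reactant at its lowest located minimum, on geometries from B3LYP-D3(BJ)/def2-SVP. Between M06-2X/def2-TZVP and ωB97M-V/def2-TZVP this step's barrier moves by -1.0 kcal/mol: from 53.4 kcal/mol to 52.4 kcal/mol. Over 60 steps of the class, computed alike, that change has a median of -1.1 kcal/mol; its middle eight tenths run from -1.4 kcal/mol to -0.7 kcal/mol: this step lies inside that span. Take the barrier at M06-2X/def2-TZVP of a next step computed alike and add the median of its class; the barrier at ωB97M-V/def2-TZVP should lie within 0.4 kcal/mol of that: the sum lay that near in eight of ten or more of the steps counted. Left as it stands, this step's 53.4 kcal/mol at M06-2X/def2-TZVP lies 1.0 kcal/mol from its barrier at ωB97M-V/def2-TZVP; with the median added the sum reads 52.3 kcal/mol and misses by 0.1 kcal/mol: within the allowance. The 60 steps counted include this step.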